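How much does the barrier for opening this four-membered ring depend on the level of theory I pick?

Begin with the bonds. In `C[Si](C)(C)O[C@@H:7]1[CH:8]=[CH:6][C:4]1=O>>C[Si](C)(C)O/[CH:7]=[CH:8]/[CH:6]=[C:4]=O`, the one bond that has to break is C4-C7, and no bond forms between atoms that were apart. C4 is the ketone carbon of the ring, and C7 is the ring carbon that carries the trimethylsilyloxy group. Once C4-C7 is gone, the four ring atoms form an open chain running from C7 through C8 and C6 to C4. The drawing then asks for three changes in the bonds that remain. C8-C7 rises to a double bond, C4-C6 rises to a double bond, and C6-C8 drops to a single bond. C4 ends up doubly bonded both to C6 and to its oxygen. As drawn, from left to right, this step is an electrocyclic ring opening of a cyclobutenone to a vinylketene.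

The saddle point and the minima on both sides were optimised at B3LYP-D3(BJ)/def2-SVP in the gas phase. Every other level here is a single point on those geometries. So what does each level give for this one saddle point, and what does each give for the product?

Let us fix the convention for the energies: barriers are counted from the reactant at its lowest located minimum; unless something else is named they are given in electronic energy, in the gas phase, at B3LYP-D3(BJ)/def2-SVP. For the ring opening, the calculation finds a 21.5 kcal/mol barrier in electronic energy above the reactant at its lowest located minimum at B3LYP-D3(BJ)/def2-SVP in the gas phase. Changing the basis set alone brings a 20.1 kcal/mol barrier in electronic energy above the reactant at its lowest located minimum at B3LYP-D3(BJ)/def2-TZVP//B3LYP-D3(BJ)/def2-SVP in the gas phase. Changing the functional alone brings a 23.7 kcal/mol barrier in electronic energy above the reactant at its lowest located minimum at PBE0-D3(BJ)/def2-SVP//B3LYP-D3(BJ)/def2-SVP in the gas phase. Changing both brings a 22.5 kcal/mol barrier in electronic energy above the reactant at its lowest located minimum at PBE0-D3(BJ)/def2-TZVP//B3LYP-D3(BJ)/def2-SVP in the gas phase.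

Now take the far end of the path, the open chain `C[Si](C)(C)O/C=C/C=C=O`, in the same order of levels. The geometry's own level yields a reaction energy in electronic energy between the reactant and the product, each at its lowest located minimum at B3LYP-D3(BJ)/def2-SVP in the gas phase that comes to -6.2 kcal/mol. The next single point yields a reaction energy in electronic energy between the reactant and the product, each at its lowest located minimum at B3LYP-D3(BJ)/def2-TZVP//B3LYP-D3(BJ)/def2-SVP in the gas phase that comes to -8.8 kcal/mol. After it comes a reaction energy in electronic energy between the reactant and the product, each at its lowest located minimum at PBE0-D3(BJ)/def2-SVP//B3LYP-D3(BJ)/def2-SVP in the gas phase that comes to -2.4 kcal/mol. The last single point yields a reaction energy in electronic energy between the reactant and the product, each at its lowest located minimum at PBE0-D3(BJ)/def2-TZVP//B3LYP-D3(BJ)/def2-SVP in the gas phase that comes to -4.1 kcal/mol.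

That leaves your question itself, the size of each shift in the barrier, taken one change at a time. For the basis set, going from B3LYP-D3(BJ)/def2-SVP to B3LYP-D3(BJ)/def2-TZVP//B3LYP-D3(BJ)/def2-SVP, in electronic energy in the gas phase, lowers the barrier, counted from the reactant at its lowest located minimum, by 1.4 kcal/mol. For the functional, going from B3LYP-D3(BJ)/def2-SVP to PBE0-D3(BJ)/def2-SVP//B3LYP-D3(BJ)/def2-SVP, in electronic energy in the gas phase, raises the barrier, counted from the reactant at its lowest located minimum, by 2.2 kcal/mol.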